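Look at the two structures with me, with nothing else to hand. The forecaster reasoned that this is a shift of one hydrogen from a formyl carbon to the neighbouring oxygen. You can read the bare facts off the drawing yourself. The reactant is `[H]/N=C/N[CH:9]=[O:3]` and the product is `[H]/N=C/[NH+]=[C-:9][OH:3]`. C9-H9 breaks, and O3-H9 forms. In the drawn structures C9-O3 drops to a single bond, the bond from nitrogen to C9 rises to a double bond, and C9 carries a formal negative charge next to a positively charged nitrogen. The reacting atoms make a ring of three atoms at the transition state.

What did the forecaster make of that ring? It reasoned that the hydrogen would have to bridge carbon and oxygen over a short bond. The forecaster thought that such a bridge would force a small angle at the hydrogen and would give poor overlap with both partners. The barrier was therefore expected to be very high.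

And where would the saddle point lie between the two sides? The forecaster assumed that the product would be much the poorer in energy, since strong bonding in the formyl group would be traded for a divalent carbon. The forecaster concluded that the transition state should look like the product and so should be late. The bond from carbon to hydrogen was expected to be stretched well past its normal length, and the bond from oxygen to hydrogen was expected to be close to made.

The data set of Grambow, Pattanaik and Green reports no path followed down from this saddle point; it checked that the motion of the imaginary mode fits the bonds that change. The saddle point and the energies at ωB97X-D3/def2-TZVP are the set's: electronic energies in the gas phase, each side as the set optimised it. Ours, at B3LYP-D3(BJ)/def2-SVP on the set's geometries, are the bond orders (Wiberg, IAO basis), the IAO charges and any energy named at that level.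

Now take the geometry. How long is the bond that breaks? The optimised structures show C9-H9 at 1.10 Å in the reactant and C9-H9 at 1.22 Å at the transition state. On that stretched bond: the forecast of 1.35 Å for C9-H9 was 0.13 Å too long, which counts as a hit.

Turn to the other arm of the ring. At the saddle point the calculation has O3-H9 at 1.22 Å, and beside it you can set O3-H9 at 0.96 Å in the product. The blind forecast of 1.28 Å for O3-H9 at the transition state was 0.06 Å too long, which counts as a hit.

What does the third side of the ring look like? The computed picture includes a C9-O3 bond order of 1.59.

You may also ask where the charge sits on the hydrogen. The analysis assigns a charge of 0.09 e on H9 in the reactant and a charge of 0.36 e on H9 at the transition state. For the carbon that gives it up, it assigns a charge of 0.32 e on C9 in the reactant and a charge of 0.05 e on C9 at the transition state.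

How high is the climb? Begin with the two quantities around it. Between reactant and product the calculation finds a 37.3 kcal/mol reaction energy. For the way back there is a reverse barrier of 39.4 kcal/mol above the product. The forward direction comes out with a 76.6 kcal/mol barrier above the reactant. Set against this number, the blind forecast of 78.0 kcal/mol for the barrier was 1.4 kcal/mol too high, which counts as a hit.

One question is left: how far have the two bonds come at the saddle point? In bond orders, O3-H9 has made 31% of its change in bond order at the transition state, and C9-H9 has made 40% of its change in bond order. On average the two forming and breaking bonds stand at 35% of their change in bond order. As for the position of the saddle point, the blind forecast that the transition state would be late does not hold: the transition state is early.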